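`CC[C:8](CCC#N)([CH2:6]C)[S@:3](C)=[O:4]`

On C8 of the reactant sit a methylsulfinyl group, an ethyl group, a cyanoethyl chain and C6, while C6 carries H6, one further hydrogen and a methyl group: `CC[C:8](CCC#N)([CH2:6]C)[S@:3](C)=[O:4]>>CC/[C:8](CCC#N)=[CH:6]\C.C[S:3][OH:4]`. As drawn, from left to right, this step is a sulfoxide syn elimination. S3 bears O4 and a methyl group, and it is drawn with a defined configuration. The atoms O4, S3, C8, C6 and H6 form an open chain in the reactant. Two bonds break in this step: H6-C6 and C8-S3. One bond forms, H6-O4, as H6 passes from C6 to O4. C6-C8 rises to a double bond. The two products are an alkene and methanesulfenic acid. In the alkene `C/[CH:6]=[C:8](\CC)CCC#N`, C8 carries the ethyl group and the cyanoethyl chain, and C6 carries the methyl group and one hydrogen; the methyl group on C6 and the ethyl group on C8 are drawn on the same side of the double bond. In the acid `C[S:3][OH:4]`, S3 holds the methyl group and O4, and O4 holds the former H6; the sulfur-oxygen bond, drawn double in the reactant, is drawn single here. Barriers are told in electronic energy, at B3LYP-D3(BJ)/def2-SVP; every structure stays as optimised in the gas phase; a solvent model changes the energy alone; the zero of every barrier is the reactant at its lowest located minimum. For this step a barrier of 21.8 kcal/mol in the gas phase stands beside one of 23.7 kcal/mol in a conductor-like polarizable continuum model of acetonitrile; the shift with the change of medium is +1.9 kcal/mol. With 127 steps of this class counted, a median shift of +2.0 kcal/mol is found, and a span of +0.8 kcal/mol to +3.0 kcal/mol for eight of ten; this step is not one of the counted; it lies within that span. Where a further step of this class comes in, its barrier in the gas phase plus 2.0 kcal/mol stands for the one in the conductor-like model of acetonitrile, in most cases within 1.2 kcal/mol, the farthest that the span runs from its median; the margin tells how well the one medium's barrier can stand in for the other's, nothing on the continuum model's accuracy; more than half of the median shift is margin here (1.2 kcal/mol of 2.0 kcal/mol): the direction carries to a further step, the size much less so. Taking this step as the case, 21.8 kcal/mol plus 2.0 kcal/mol is 23.8 kcal/mol; the barrier computed in the conductor-like model of acetonitrile is 23.7 kcal/mol, a distance of 0.1 kcal/mol, inside the margin; the barrier in the gas phase, left as it is, lies 1.9 kcal/mol from the value computed in the conductor-like model of acetonitrile.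

How often such an estimate holds was counted on some computed cases of the class; for further cases it may hold less often.

On the same geometries the more reliable ωB97M-V/def2-TZVP gives this step a gas-phase barrier of 34.5 kcal/mol.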